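The bonds at issue can be read from the labelled reaction `C[n:2]1[n:9][n:3][c:6](-c2ccc(-c3ccccc3F)cc2)[n:8]1>>C[N-:2][N+:8]#[C:6]c1ccc(-c2ccccc2F)cc1.[N:9]#[N:3]`: C6-N3 and N2-N9 break, and the drawing adds no bond between atoms that start apart. The five-membered ring runs N2, N9, N3, C6, N8 and back to N2; a methyl group stands on N2, and C6 bears the fluorobiphenyl group. The drawn product keeps the methyl group on N2, now with a formal negative charge, while N8 is formally positive and C6-N8 is a triple bond. N9-N3 leaves as the triple bond of dinitrogen.

As drawn, from left to right, this step is a loss of dinitrogen from a 2,5-disubstituted tetrazole to a nitrile imine.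

How high is the saddle point between these structures? How far does that figure move from one kind of energy to the next, from one level of theory to another, and on passing to a continuum solvent?

Throughout this discussion, energies are given in electronic energy at ωB97M-V/def2-TZVP//B3LYP-D3(BJ)/def2-SVP in the gas phase, unless something else is named, and a barrier is counted from the reactant at its lowest located minimum. On that footing, the step has a barrier in electronic energy above the reactant at its lowest located minimum at ωB97M-V/def2-TZVP//B3LYP-D3(BJ)/def2-SVP in the gas phase that comes to 51.9 kcal/mol. Zero-point terms bring a barrier in electronic energy with zero-point energy above the reactant at its lowest located minimum at ωB97M-V/def2-TZVP//B3LYP-D3(BJ)/def2-SVP in the gas phase that comes to 48.0 kcal/mol. Thermal terms then bring a barrier in enthalpy above the reactant at its lowest located minimum at ωB97M-V/def2-TZVP//B3LYP-D3(BJ)/def2-SVP in the gas phase that comes to 48.8 kcal/mol. The harmonic treatment of the free energy yields a barrier in free energy (harmonic, 1 atm) above the reactant at its lowest located minimum at ωB97M-V/def2-TZVP//B3LYP-D3(BJ)/def2-SVP in the gas phase that comes to 47.0 kcal/mol. Treating the low modes after Grimme yields a barrier in free energy (low modes after Grimme, 1 atm) above the reactant at its lowest located minimum at ωB97M-V/def2-TZVP//B3LYP-D3(BJ)/def2-SVP in the gas phase that comes to 47.3 kcal/mol.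

The standard state is the reference concentration or pressure to which a free energy refers. On the molar reference, the two treatments give a barrier in free energy (harmonic, 1 M) above the reactant at its lowest located minimum at ωB97M-V/def2-TZVP//B3LYP-D3(BJ)/def2-SVP in the gas phase that comes to 47.0 kcal/mol and a barrier in free energy (low modes after Grimme, 1 M) above the reactant at its lowest located minimum at ωB97M-V/def2-TZVP//B3LYP-D3(BJ)/def2-SVP in the gas phase that comes to 47.3 kcal/mol.

The same sequence can also be read as shifts at the level of the geometries. Going from electronic energy to electronic energy with zero-point energy at B3LYP-D3(BJ)/def2-SVP in the gas phase lowers the barrier, counted from the reactant at its lowest located minimum, by 3.8 kcal/mol, and going from electronic energy to enthalpy at B3LYP-D3(BJ)/def2-SVP in the gas phase lowers the barrier, counted from the reactant at its lowest located minimum, by 3.1 kcal/mol. Going from electronic energy to free energy (harmonic, 1 atm) at B3LYP-D3(BJ)/def2-SVP in the gas phase lowers the barrier, counted from the reactant at its lowest located minimum, by 4.9 kcal/mol, and going from electronic energy to free energy (low modes after Grimme, 1 atm) at B3LYP-D3(BJ)/def2-SVP in the gas phase lowers the barrier, counted from the reactant at its lowest located minimum, by 4.6 kcal/mol.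

Now the geometries stay fixed and the electronic method changes: the barrier in electronic energy above the reactant at its lowest located minimum in the gas phase, always with the saddle point and the minima on both sides as optimised at B3LYP-D3(BJ)/def2-SVP, comes to 44.0 kcal/mol at B3LYP-D3(BJ)/def2-SVP, 42.8 kcal/mol at B3LYP/6-31G(d), 42.6 kcal/mol at B3LYP-D3(BJ)/6-31G(d), 51.6 kcal/mol at ωB97X-D/6-311+G(d,p) and 51.9 kcal/mol at ωB97M-V/def2-TZVP. Each of the other levels can be set against the level of the geometries. Going from B3LYP-D3(BJ)/def2-SVP to B3LYP/6-31G(d)//B3LYP-D3(BJ)/def2-SVP, in electronic energy in the gas phase, lowers the barrier, counted from the reactant at its lowest located minimum, by 1.2 kcal/mol. Going from B3LYP-D3(BJ)/def2-SVP to B3LYP-D3(BJ)/6-31G(d)//B3LYP-D3(BJ)/def2-SVP, in electronic energy in the gas phase, lowers the barrier, counted from the reactant at its lowest located minimum, by 1.3 kcal/mol. Going from B3LYP-D3(BJ)/def2-SVP to ωB97X-D/6-311+G(d,p)//B3LYP-D3(BJ)/def2-SVP, in electronic energy in the gas phase, raises the barrier, counted from the reactant at its lowest located minimum, by 7.6 kcal/mol.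

Continuum solvent models come last. Going from the gas phase to a conductor-like polarizable continuum model of toluene at B3LYP-D3(BJ)/def2-SVP, in electronic energy, raises the barrier, counted from the reactant at its lowest located minimum, by 1.8 kcal/mol, and going from the gas phase to the SMD (solvation model based on density) continuum model of toluene at B3LYP-D3(BJ)/def2-SVP, in electronic energy, raises the barrier, counted from the reactant at its lowest located minimum, by 2.8 kcal/mol. Going from the gas phase to a conductor-like polarizable continuum model of acetonitrile at B3LYP-D3(BJ)/def2-SVP, in electronic energy, raises the barrier, counted from the reactant at its lowest located minimum, by 3.3 kcal/mol, and going from the gas phase to the SMD (solvation model based on density) continuum model of acetonitrile at B3LYP-D3(BJ)/def2-SVP, in electronic energy, raises the barrier, counted from the reactant at its lowest located minimum, by 4.5 kcal/mol.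

There remains the place where the step leads. The step has a 25.3 kcal/mol reaction energy in electronic energy between the minima at the two ends of the path at B3LYP-D3(BJ)/def2-SVP in the gas phase. It carries a 27.0 kcal/mol reaction energy in electronic energy between the minima at the two ends of the path at ωB97M-V/def2-TZVP//B3LYP-D3(BJ)/def2-SVP in the gas phase.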